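`N#CC[C:1](CC#N)=[C:9]=O.C[C:3]#[CH:6]>>C[C:3]1=[CH:6][C:1](CC#N)(CC#N)[C:9]1=O`

`CO[C:1](OC)=[C:9]=O.C[C:3]#[CH:6]>>CO[C:1]1(OC)[C:9](=O)[C:3](C)=[CH:6]1`

The two reactions drawn here belong to one class: read from left to right, each is a [2+2] cycloaddition of a ketene with an alkyne to a cyclobutenone.

The cyanomethyl member carries two cyanomethyl groups on C1, the methoxy member two methoxy groups on C1, and that is the single change between the two drawings. Each cyanomethyl group is tied to C1 through its methylene carbon, with the cyano group one carbon out; each methoxy group is tied to C1 through its oxygen. C1 is itself a reacting atom that gains a bond, so the changed groups sit directly on a reacting atom. In both members the ketene has C1 double-bonded to C9, and C9 double-bonded to oxygen. The partner in both is propyne: C3 bears a methyl group, C6 bears the terminal hydrogen, and a triple bond joins the two. Two bonds form, C1-C6 and C9-C3. C1-C9 drops to a single bond, and C3-C6 ends as a double bond. Each product is a four-membered ring ketone. Its ring runs through C1, C9, C3 and C6 and back to C1, with the two changed groups on C1, the carbonyl oxygen on C9 and the methyl group on C3.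

Either member's barrier starts from the separated molecules; at 1.0 kcal/mol or less a gap counts as too close to call; all barriers here are electronic energies in the gas phase; the geometries come from B3LYP-D3(BJ)/def2-SVP for both levels. For the cyanomethyl member the barrier at B3LYP/def2-SVP is 25.4 kcal/mol, for the methoxy member it is 15.3 kcal/mol; the gap is 10.1 kcal/mol, and the lower barrier is the methoxy member's. At B3LYP-D3(BJ)/def2-SVP the calculation gives 18.7 kcal/mol for the cyanomethyl member and 9.5 kcal/mol for the methoxy member; the methoxy member's is the lower by 9.2 kcal/mol. The change from B3LYP/def2-SVP to B3LYP-D3(BJ)/def2-SVP moves the cyanomethyl member's barrier by -6.7 kcal/mol and the methoxy member's by -5.8 kcal/mol; the methoxy member's barrier less the cyanomethyl member's makes a gap of -10.1 kcal/mol before the change and of -9.2 kcal/mol after, a move of 0.9 kcal/mol. Across 60 counted pairs of 53 reactions in this class, a single barrier moves by a median of 5.8 kcal/mol, the gap of a pair by a median of 0.9 kcal/mol, signs left aside; eight of ten gaps keep within 1.9 kcal/mol; of the 46 pairs whose gap is called at B3LYP/def2-SVP, the order is kept at B3LYP-D3(BJ)/def2-SVP by 44, turned round by none and too close to call for 2; this pair is among those counted. With a further pair of the class in view, the gap at B3LYP-D3(BJ)/def2-SVP is usually found within 1.9 kcal/mol of the gap at B3LYP/def2-SVP; the barriers themselves move at least twice as far: 5.8 kcal/mol in the median against 0.9 kcal/mol; none of these numbers says how accurate either level is. Here the gap moves by 0.9 kcal/mol and so lies within the 1.9 kcal/mol that eight of ten keep; the methoxy member has the lower barrier at B3LYP/def2-SVP and at B3LYP-D3(BJ)/def2-SVP alike: the order holds.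

How often such an estimate holds was counted on some computed cases of the class; for further cases it may hold less often.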